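`CC/[CH:1]=[CH:5]/[CH2:4][Si:7](F)(F)F`

Student: What has to change for Si7 to get from C4 to C1 in `CC/[CH:1]=[CH:5]/[CH2:4][Si:7](F)(F)F>>CC[C@H:1]([CH:5]=[CH2:4])[Si:7](F)(F)F`?

Tutor: Let us take it slowly, and start with the bonds that have to be made and broken. Si7-C1 forms and Si7-C4 breaks. Those are the two bonds at silicon that the drawing changes, and Si7 keeps its three fluorines on both sides.

Now read the carbon chain, one atom at a time. On the left, C4 is a methylene carbon that carries Si7, C5 is joined to C4 by a single bond, and C1 is joined to C5 by the double bond and carries the ethyl group. The drawing puts the ethyl group and C4 trans across that double bond. On the right, C1 carries a hydrogen, the ethyl group, C5 and Si7, four different partners, and the product is drawn as one mirror form. C4 is now a methylene end of a vinyl group. C5-C1 drops to a single bond and C4-C5 rises to a double bond. C4, C5 and C1 make a chain of three carbons with C5 in the middle, and Si7 stands at the C4 end on the left and at the C1 end on the right.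

The step drawn here, read from left to right, is a 1,3-silyl shift of an allylsilane.

Two conventions for the numbers ahead. Bond orders are Wiberg bond orders in the IAO basis and charges are IAO charges. Unless something else is named, an energy here is an electronic energy at B3LYP-D3(BJ)/def2-SVP in the gas phase and a barrier is counted from the minimum at the reactant end of the path.

Follow the path now, with your eye on Si7, C1 and C4. In the calculation, the point at 24% of the stretch of the path in which the bonds change has an electronic energy at B3LYP-D3(BJ)/def2-SVP in the gas phase of 34.5 kcal/mol above the minimum at the reactant end of the path, with 2.47 Å for Si7-C1 (bond order 0.14), 1.91 Å for Si7-C4 (0.68).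

Where does the transition state lie? The transition state lies at 52% of the stretch of the path in which the bonds change.

How high does it stand? The calculation gives a barrier of 46.4 kcal/mol at B3LYP-D3(BJ)/def2-SVP in the gas phase, in electronic energy, above the minimum at the reactant end of the path. Next to that stands a barrier of 47.1 kcal/mol at ωB97M-V/def2-TZVP//B3LYP-D3(BJ)/def2-SVP in the gas phase, in electronic energy, above the minimum at the reactant end of the path.

How far have the forming and breaking bonds come at the transition state? The two forming and breaking bonds have made 51% of their change in bond order at the transition state, on average: by that measure (under 40% early, over 60% late) it is central; where it lies on the way, in per cent of the stretch, is another measure. The path has a single stage.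

The atoms to watch are still Si7, C1 and C4, and the point at 52% of the stretch of the path in which the bonds change has an electronic energy at B3LYP-D3(BJ)/def2-SVP in the gas phase of 46.4 kcal/mol above the minimum at the reactant end of the path, with 2.16 Å for Si7-C1 (bond order 0.36), 2.17 Å for Si7-C4 (0.36).

From the point at 52% of that stretch the energy has 43.3 kcal/mol yet to fall to the minimum at the product end of the path. The step comes out with a 3.1 kcal/mol reaction energy at B3LYP-D3(BJ)/def2-SVP in the gas phase, in electronic energy, between the minima at the two ends of the path.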